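Reacting atoms first, straight from the drawing: `O=[S:8]1(=O)[CH2:1][CH:6]=[CH:5][C@@H:2]1c1ccc(C(F)(F)F)cc1>>O=[S:8]=O.FC(F)(F)c1ccc(/[CH:2]=[CH:5]\[CH:6]=[CH2:1])cc1`. S8 carries two oxygens and has two carbon neighbours, C1 and C2. C1 is a methylene, with two hydrogens and a bond to C6. C2 has one hydrogen, a bond to C5, and a phenyl ring whose para position holds a trifluoromethyl group. Next to these two carbons stand C6 and C5, joined by the double bond, each with one hydrogen. The reactant is one five-membered ring with that aryl substituent on it.

The step drawn here, read from left to right, is a cheletropic loss of sulfur dioxide from a 3-sulfolene to a diene.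

The product side has two molecules. One is sulfur dioxide: S8 with its two oxygens and no carbon partner. The other is an open-chain diene, running C1, C6, C5, C2, with a methylene end at C1 and the aryl ring at the C2 end. C1-S8 and C2-S8 are gone: two bonds break, and the ring opens. No bond joins a pair of atoms that were apart in the reactant. The change in the carbon chain is a shift of the double bonds. C1-C6 rises to a double bond, C5-C2 rises to a double bond, and C6-C5 drops to a single bond. C2, a stereocentre in the reactant, is an alkene carbon in the diene, and the C5-C2 double bond is drawn cis, with the aryl ring and C6 on the same side.

All energies are electronic energies in the gas phase; reaction energies are differences between the separate, relaxed molecules of the two sides; the two levels differ in how the energy is computed, not in the structures: the geometries are those of B3LYP-D3(BJ)/def2-SVP. For this step the calculation gives a reaction energy of -2.6 kcal/mol at B3LYP/def2-SVP and of 6.1 kcal/mol at B3LYP-D3(BJ)/def2-SVP: a shift of +8.7 kcal/mol; so the reaction energy changes sign with the level. For this class (493 counted steps), the shift has its median at +7.6 kcal/mol; +6.3 kcal/mol to +10.1 kcal/mol holds eight of ten; this step, one of those counted, lies inside that span. For a further step in this class, the class's rule gives that step's reaction energy at B3LYP-D3(BJ)/def2-SVP as the one at B3LYP/def2-SVP plus 7.6 kcal/mol, give or take 2.5 kcal/mol, that span's farthest reach from its median; such a margin covers the move from one level to the other and says nothing of the error left at the second. Applied to this step, the rule turns -2.6 kcal/mol into 5.0 kcal/mol (plus 7.6 kcal/mol); at B3LYP-D3(BJ)/def2-SVP the calculation gives 6.1 kcal/mol, a gap of 1.1 kcal/mol, inside the margin. B3LYP-D3(BJ)/def2-SVP puts this step's reaction energy too low: on the same geometries ωB97M-V/def2-TZVP gives +15.6 kcal/mol.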